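`C/[N+:7]([O-:5])=[CH:3]/c1ccc(Cl)cc1.FC(F)(F)OC[C:2]#[CH:4]`

Look at what stays the same in both reactions. The partner `C/[N+:7]([O-:5])=[CH:3]/c1ccc(Cl)cc1` is common to both, with C3 bonded to N7 and O5 on N7, and in each reaction it meets a terminal alkyne with its triple bond between C2 and C4. Here is the first reaction as drawn: `C/[N+:7]([O-:5])=[CH:3]/c1ccc(Cl)cc1.FC(F)(F)OC[C:2]#[CH:4]>>C[N:7]1[O:5][C:2](COC(F)(F)F)=[CH:4][C@@H:3]1c1ccc(Cl)cc1`. You can read the bond changes off the drawing. C3-C4 and O5-C2 form, C3-N7 drops to a single bond, and C4-C2 stands as a double bond in the product. The ring that closes holds five atoms: O5, N7, C3, C4 and C2.

So what differs? In the trifluoromethoxy member the alkyne is `[CH:4]#[C:2]COC(F)(F)F`, and in the difluoromethyl member it is `[CH:4]#[C:2]CC(F)F`. In each, C2 carries a methylene, and the varied group stands on that methylene. The change therefore sits further off, with the methylene between it and C2.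

That leaves you with some questions. What does this change do to the barrier? What happens at each transition state? Where does each reaction end?

Start with the convention for energies: unless the sentence names something else, read every energy as electronic energy at ωB97M-V/def2-TZVP on geometries from B3LYP-D3(BJ)/def2-SVP in the gas phase and every barrier as measured from the separated molecules. Now take the two barriers: going from the trifluoromethoxy member to the difluoromethyl member raises the barrier in electronic energy above the separated molecules at ωB97M-V/def2-TZVP//B3LYP-D3(BJ)/def2-SVP in the gas phase by 1.3 kcal/mol, from 12.0 kcal/mol to 13.3 kcal/mol.

Next, look at each transition state. Charges are IAO charges and bond orders are Wiberg bond orders in the IAO basis, at B3LYP-D3(BJ)/def2-SVP. Where on the path does each one sit? The transition state is early in both members.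

Now the forming bonds. O5-C2 closes on C2, the atom that carries the changed side chain. Then C3-C4 closes at the other alkyne carbon, C4. How far have these bonds come, and what do the charges on the four atoms they join look like? The two members are about the same in the mean share of their change in bond order that the two forming bonds have made, the charge on C3, the charge on O5, the charge on C4, the charge on C2 and the synchronicity, all at the transition state.

Where does the step end? The reaction energy in electronic energy between the separate, relaxed molecules of the two sides at ωB97M-V/def2-TZVP//B3LYP-D3(BJ)/def2-SVP in the gas phase for the trifluoromethoxy member, -49.1 kcal/mol, and that for the difluoromethyl member, -48.7 kcal/mol, are about the same.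

One comparison remains for you to set beside the barriers you have already seen: the barrier in electronic energy above the separated molecules at B3LYP-D3(BJ)/def2-SVP in the gas phase for the trifluoromethoxy member, 8.0 kcal/mol, and that for the difluoromethyl member, 8.6 kcal/mol, are about the same.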